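`CC(=O)[N-:7][N+:6](C)=[CH2:1].N#CC[C:5]#[CH:9]>>CC(=O)[N:7]1[N:6](C)[CH2:1][C:5](CC#N)=[CH:9]1`

`CC(=O)[N-:7][N+:6](C)=[CH2:1].c1coc([C:5]#[CH:9])n1>>CC(=O)[N:7]1[N:6](C)[CH2:1][C:5](c2ncco2)=[CH:9]1`

Read from left to right, both reactions drawn here are of one class: each is a 1,3-dipolar cycloaddition of an azomethine imine to an alkyne.

Same in both the cyanomethyl member and the oxazol-2-yl member: the azomethine imine, a methylene carbon C1 double-bonded to N6, which carries a methyl group and the formal positive charge, with N7 next door holding the formal negative charge and an acetyl group. The partner in each case is a terminal alkyne, C5 triple-bonded to C9, with C9 carrying the hydrogen and C5 carrying the substituent. Bond changes, identical for both: C1-C5 forms and N7-C9 forms. C1-N6 drops to a single bond, and the C5-C9 triple bond becomes a double bond. Nothing breaks outright. The one thing that differs is the group on C5, which puts it directly on an atom that gains a bond. In the cyanomethyl member that group is a methylene carrying a cyano group; in the oxazol-2-yl member it is a five-membered oxazole ring, attached through its carbon between ring oxygen and ring nitrogen. Each product is a neutral five-membered ring of N7, N6, C1, C5 and C9, with the acetyl group on N7, the methyl group on N6, C1 as a ring methylene, and the C5-C9 double bond bearing the group from the alkyne.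

For either member a barrier is the height above the separated molecules; the kind of energy and the medium stay the same throughout: electronic energy, in the gas phase; a gap is called only where it is larger than 1.0 kcal/mol; no structure is optimised anew for either level: the geometries are those of B3LYP-D3(BJ)/def2-SVP.

At B3LYP-D3(BJ)/def2-SVP, the cyanomethyl member has a barrier of 6.1 kcal/mol and the oxazol-2-yl member one of 2.5 kcal/mol; the oxazol-2-yl member's is the lower by 3.6 kcal/mol.

The cyanomethyl member's barrier stands at 11.3 kcal/mol and the oxazol-2-yl member's at 7.4 kcal/mol at ωB97M-V/def2-TZVP: the two lie 3.9 kcal/mol apart, and the oxazol-2-yl member has the lower barrier.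

Set against B3LYP-D3(BJ)/def2-SVP, ωB97M-V/def2-TZVP moves the cyanomethyl member's barrier by +5.2 kcal/mol and the oxazol-2-yl member's by +4.9 kcal/mol; taken as the oxazol-2-yl member's barrier less the cyanomethyl member's, the gap is -3.6 kcal/mol at B3LYP-D3(BJ)/def2-SVP and -3.9 kcal/mol at ωB97M-V/def2-TZVP, a move of 0.3 kcal/mol.

Among 150 counted pairs that 171 reactions of the class form, a barrier's move has a median size of 5.2 kcal/mol, a gap's move one of 0.3 kcal/mol, and eight of ten gaps move by no more than 0.8 kcal/mol; the order that is called at B3LYP-D3(BJ)/def2-SVP, in 104 pairs, stands at ωB97M-V/def2-TZVP in 97, is turned round in none and is too close to call in 7; the class's count takes in this pair too.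

With a further pair of the class in view, the gap at ωB97M-V/def2-TZVP is estimated as the gap at B3LYP-D3(BJ)/def2-SVP, plus or minus 0.8 kcal/mol in eight cases of ten; a single barrier is another matter: its median move, 5.2 kcal/mol, is at least twice the gap's, 0.3 kcal/mol; what is counted is what the change of level does to a pair's gap, not the error of either level.

The gap of this pair moves by 0.3 kcal/mol, which lies within the 0.8 kcal/mol that covers eight cases of ten; the oxazol-2-yl member has the lower barrier at B3LYP-D3(BJ)/def2-SVP and at ωB97M-V/def2-TZVP alike: the order holds.

How often such an estimate holds was counted on some computed cases of the class; for further cases it may hold less often.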